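All right, let us begin with what stands on the board, and we write the step as `C[C:2](=[CH2:9])[C:4](F)=[CH2:7].FC(F)[CH:8]=[O:3]>>C[C:2]1=[C:4](F)[CH2:7][C@H:8](C(F)F)[O:3][CH2:9]1`. On the left-hand molecule the two inner carbons carry the substituents: a methyl group on C2 and a fluorine on C4. Its two ends, C7 and C9, are methylene ends. On the partner, the carbonyl carbon C8 bears the difluoromethyl group, and its neighbour O3 is the carbonyl oxygen.

The step drawn here, read from left to right, is a hetero-Diels-Alder reaction of a diene with a heterodienophile.

We walk round the ring of the product, a six-membered one: C2, C4, C7, C8, O3, C9, and back to C2. C7-C8 forms and C9-O3 forms. C7-C4 drops to a single bond, C2-C9 drops to a single bond, C8-O3 drops to a single bond, and C4-C2 rises to a double bond. C2 keeps its methyl group, C4 keeps its fluorine, and C8 keeps its difluoromethyl group. At the saddle point the reacting atoms form a ring of six atoms, and the transition state is endo, with the difluoromethyl group as the reference group.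

The saddle point and the minima on both sides are optimised at B3LYP-D3(BJ)/def2-SVP, and every other level is a single point on those geometries. Here the level is B3LYP-D3(BJ)/def2-SVP in the gas phase, energies are told in electronic energy and a barrier is measured from the separated molecules, save where something else is named. How high is the saddle point, then? And how far does that number differ from level to level?

We take the shifts now, one functional after the other, and for each one basis set after the other. Starting down the list, with B3LYP-D3(BJ)/def2-SVP as the reference, PBE0-D3(BJ)/def2-SVP//B3LYP-D3(BJ)/def2-SVP gives a barrier, counted from the separated molecules, that is 2.2 kcal/mol lower, in electronic energy in the gas phase. Now the basis set changes, and with B3LYP-D3(BJ)/def2-SVP as the reference, PBE0-D3(BJ)/def2-TZVP//B3LYP-D3(BJ)/def2-SVP gives a barrier, counted from the separated molecules, that is 1.2 kcal/mol higher, in electronic energy in the gas phase. Then comes the other functional, where with B3LYP-D3(BJ)/def2-SVP as the reference, ωB97X-D/def2-SVP//B3LYP-D3(BJ)/def2-SVP gives a barrier, counted from the separated molecules, that is 3.1 kcal/mol higher, in electronic energy in the gas phase. With its basis set changed in turn, with B3LYP-D3(BJ)/def2-SVP as the reference, ωB97X-D/def2-TZVP//B3LYP-D3(BJ)/def2-SVP gives a barrier, counted from the separated molecules, that is 7.1 kcal/mol higher, in electronic energy in the gas phase.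

What are the barriers themselves, in that same sequence? Level after level on the same structures (the saddle point and the minima on both sides, from B3LYP-D3(BJ)/def2-SVP), the barrier in electronic energy above the separated molecules in the gas phase reads 12.7 kcal/mol at B3LYP-D3(BJ)/def2-SVP, 10.5 kcal/mol at PBE0-D3(BJ)/def2-SVP, 13.9 kcal/mol at PBE0-D3(BJ)/def2-TZVP, 15.8 kcal/mol at ωB97X-D/def2-SVP and 19.8 kcal/mol at ωB97X-D/def2-TZVP.

Now the other end of the path, where the ring stands finished, and we keep to the same sequence of levels. We begin from a -34.8 kcal/mol reaction energy at B3LYP-D3(BJ)/def2-SVP in the gas phase, in electronic energy, between the separate, relaxed molecules of the two sides. Next comes a -43.8 kcal/mol reaction energy at PBE0-D3(BJ)/def2-SVP//B3LYP-D3(BJ)/def2-SVP in the gas phase, in electronic energy, between the separate, relaxed molecules of the two sides. The basis set changes, and we write down a -37.7 kcal/mol reaction energy at PBE0-D3(BJ)/def2-TZVP//B3LYP-D3(BJ)/def2-SVP in the gas phase, in electronic energy, between the separate, relaxed molecules of the two sides. On the board, the other functional then brings a -40.3 kcal/mol reaction energy at ωB97X-D/def2-SVP//B3LYP-D3(BJ)/def2-SVP in the gas phase, in electronic energy, between the separate, relaxed molecules of the two sides. The last entry in our column is a -33.1 kcal/mol reaction energy at ωB97X-D/def2-TZVP//B3LYP-D3(BJ)/def2-SVP in the gas phase, in electronic energy, between the separate, relaxed molecules of the two sides.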